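Start with what sits where. In `C/[CH:7]=[N+:6](/C)[O-:9]`, C7 carries a methyl group and a hydrogen, N6 carries another methyl group and the positive charge, and O9 carries the negative charge. In `C[C:3](C)=[CH2:8]`, C3 bears two methyl groups, and C8 is a bare methylene end. What happens when these two meet? The reaction as drawn is `C/[CH:7]=[N+:6](/C)[O-:9].C[C:3](C)=[CH2:8]>>C[C@@H:7]1[N:6](C)[O:9][CH2:8][C:3]1(C)C`. As drawn, from left to right, this step is a 1,3-dipolar cycloaddition of a nitrone to an alkene. Two bonds form, C7-C3 and O9-C8. C7-N6 drops to a single bond, and so does C3-C8. The product is a ring of five atoms.

What would you guess for the climb, from the structures alone? The forecaster reasoned that the methyl group on C7 should add a cost as it meets C3. It expected the two methyl groups on C3 to push the barrier upward. For the whole step, the forecaster expected a strongly negative energy, with two pi bonds traded for two sigma bonds. It reasoned that the substituents at C3 and C7 would take back some of that gain.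

So how high is the barrier? First you need the convention: the setting, unless another is named: electronic energy, ωB97M-V/def2-TZVP//B3LYP-D3(BJ)/def2-SVP, the gas phase, with a barrier measured from the separated molecules. For this saddle point the calculation finds a barrier that comes to 22.3 kcal/mol above the separated molecules, in electronic energy at ωB97M-V/def2-TZVP//B3LYP-D3(BJ)/def2-SVP in the gas phase. The blind forecast of 15.0 kcal/mol for the barrier in electronic energy above the separated molecules at ωB97M-V/def2-TZVP//B3LYP-D3(BJ)/def2-SVP in the gas phase was 7.3 kcal/mol too low.

What else can the same saddle point be quoted as? Walk through the kinds of energy. Zero-point energy is the vibrational energy that a molecule keeps even in its ground state. Include it, and you have a barrier that comes to 24.3 kcal/mol above the separated molecules, in electronic energy with zero-point energy at ωB97M-V/def2-TZVP//B3LYP-D3(BJ)/def2-SVP in the gas phase. Enthalpy brings a barrier that comes to 23.2 kcal/mol above the separated molecules, in enthalpy at ωB97M-V/def2-TZVP//B3LYP-D3(BJ)/def2-SVP in the gas phase. Free energy brings a barrier that comes to 37.5 kcal/mol above the separated molecules, in free energy (harmonic, 1 atm) at ωB97M-V/def2-TZVP//B3LYP-D3(BJ)/def2-SVP in the gas phase. Treat the low modes differently, and the entry reads as a barrier that comes to 37.6 kcal/mol above the separated molecules, in free energy (low modes after Grimme, 1 atm) at ωB97M-V/def2-TZVP//B3LYP-D3(BJ)/def2-SVP in the gas phase. What about the standard state? Harmonic free energy then comes out as a barrier that comes to 35.6 kcal/mol above the separated molecules, in free energy (harmonic, 1 M) at ωB97M-V/def2-TZVP//B3LYP-D3(BJ)/def2-SVP in the gas phase. With the low modes treated the same way, you arrive at a barrier that comes to 35.7 kcal/mol above the separated molecules, in free energy (low modes after Grimme, 1 M) at ωB97M-V/def2-TZVP//B3LYP-D3(BJ)/def2-SVP in the gas phase.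

Now keep the geometries and change the method. Keeping the structures of the saddle point and of the minima on both sides as B3LYP-D3(BJ)/def2-SVP gave them, the barrier in electronic energy above the separated molecules in the gas phase is 16.2 kcal/mol at B3LYP-D3(BJ)/def2-SVP, 17.5 kcal/mol at M06-2X/6-31G(d), 22.9 kcal/mol at M06-2X/def2-TZVP, 15.4 kcal/mol at PBE0-D3(BJ)/def2-SVP and 22.3 kcal/mol at ωB97M-V/def2-TZVP. Set each against the method that made the geometries. For the first comparison, in electronic energy in the gas phase, the change from B3LYP-D3(BJ)/def2-SVP to M06-2X/6-31G(d)//B3LYP-D3(BJ)/def2-SVP raises the barrier, counted from the separated molecules, by 1.3 kcal/mol. Then, in electronic energy in the gas phase, the change from B3LYP-D3(BJ)/def2-SVP to M06-2X/def2-TZVP//B3LYP-D3(BJ)/def2-SVP raises the barrier, counted from the separated molecules, by 6.7 kcal/mol. Finally, in electronic energy in the gas phase, the change from B3LYP-D3(BJ)/def2-SVP to PBE0-D3(BJ)/def2-SVP//B3LYP-D3(BJ)/def2-SVP moves the barrier, counted from the separated molecules, by 0.8 kcal/mol: the two values count as about the same.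

Where does the step lead? The calculation arrives at a -26.8 kcal/mol reaction energy between the separate, relaxed molecules of the two sides, in electronic energy at ωB97M-V/def2-TZVP//B3LYP-D3(BJ)/def2-SVP in the gas phase. On the energy of the whole step, the blind forecast of -28.0 kcal/mol for the reaction energy in electronic energy between the separate, relaxed molecules of the two sides at ωB97M-V/def2-TZVP//B3LYP-D3(BJ)/def2-SVP in the gas phase was 1.2 kcal/mol too low, which counts as a hit. The path itself shows a -22.3 kcal/mol reaction energy between the minima at the two ends of the path, in electronic energy at ωB97M-V/def2-TZVP//B3LYP-D3(BJ)/def2-SVP in the gas phase. Beside it stands a -17.0 kcal/mol reaction energy between the minima at the two ends of the path, in electronic energy at B3LYP-D3(BJ)/def2-SVP in the gas phase.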